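The bonds to make and break stand in `Cc1cc[c:6]([N:8]=[N+:9]=[N-:5])[n:4]c1>>Cc1cc[c:6]2[n:8][n:9][n:5][n:4]2c1`: N4-N5 is the one new bond, joining the ring nitrogen of the reactant to the terminal nitrogen of its azide group, and as the two structures are drawn, no bond breaks. C6-N8 gains double-bond character, and N9-N5, drawn as a double bond in the azide group, stands inside the new ring in the product. The step drawn here, read from left to right, is an azide-tetrazole ring closure.

The reactant `Cc1cc[c:6]([N:8]=[N+:9]=[N-:5])[n:4]c1` is a pyridine with two substituents, an azide group and a methyl group. The azide group is attached to C6 through N8, continues through the central atom N9 and ends at N5. As drawn, N9 carries the formal positive charge and N5 the formal negative charge. C6 is the ring carbon next to the ring nitrogen N4, and N4 bears no substituent. The other ring neighbour of C6 is a carbon bearing hydrogen, and so is the other ring neighbour of N4. The methyl group stands on the next ring carbon along from that neighbour of N4, which places it one carbon away from N4 and opposite C6 in the ring. The azide group on C6 is thus the one group directly on a reacting atom.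

The product `Cc1cc[c:6]2[n:8][n:9][n:5][n:4]2c1` carries no formal charges as drawn. It has two fused rings, a six-membered ring and a five-membered ring, sharing one edge. The new ring runs from C6 through N8, N9 and N5 to N4 and back to C6, so all the azide nitrogens end up as ring members. N4 becomes a fusion atom, bonded to C6, to N5 and to the ring carbon that it already held in the reactant. The methyl group and the three ring hydrogens stand where they stood, and none of them takes part in a bond change. One molecule goes in and one comes out, with the same atoms.

How far has N4-N5 come at the saddle point between these two structures, and where does that place this step among its class?

A bond's progress is the share made of its change in Wiberg bond order from end to end of the path; the energies, electronic, in the gas phase, at B3LYP-D3(BJ)/def2-SVP, count from the minimum at the reactant end of the path. The barrier comes to 20.3 kcal/mol, the reaction energy to +0.7 kcal/mol. The saddle point in numbers: N4-N5 1.98 Å (bond order 0.45). The forming bond has come 36% of its way at the saddle point; the 382 steps of its class computed alike show a median of 36%, eight of ten between 23% and 39%: this step lies inside that span. Of these steps the half with a reaction energy of +0.9 kcal/mol or under has its saddle points at a median of 25%, the other half at 38%: in this class the bonds have come less far at the saddle points of the steps with the lower reaction energies; this step is of the half with the lower reaction energies. Three classes, computed alike and ordered by their median reaction energies, each with that median and, behind it, the median of how far the bonds have come at its saddle points: a diimide reduction of an alkyne, 67 steps: -89.5 kcal/mol, 15%; a 1,3-dipolar cycloaddition of an azide to an alkene, 434 steps: -21.0 kcal/mol, 35%; this step's class, 382 steps: +0.9 kcal/mol, 36%. A next step of this step's class has 13 points to allow for around the class's median: eight of ten or more of its steps keep within that; less far the lower that next step's reaction energy. On the same geometries the more reliable ωB97M-V/def2-TZVP gives this step a reaction energy of -5.2 kcal/mol. In electronic energy the step is therefore downhill, not uphill. At ωB97M-V/def2-TZVP the median reaction energy for this step's class would be about -5 kcal/mol in place of +0.9 kcal/mol, so over half of the steps counted for it are downhill, not uphill.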